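`CC(C)(C)c1ccc[nH:2][c:1]1=[O:5].[OH2:7]`

Note to self: one saddle point, several barriers, so keep track of which one gets quoted.

Start from the drawing. The ring has six atoms, five carbons and one nitrogen. N2 carries H2. C1 is bonded to N2 and carries O5 through a double bond. The ring carbon on the other side of C1 bears the tert-butyl group. The second molecule is water, and O7 and H7 are the atoms of it that take part.

The reaction as drawn: `CC(C)(C)c1ccc[nH:2][c:1]1=[O:5].[OH2:7]>>CC(C)(C)c1ccc[n:2][c:1]1[OH:5].[OH2:7]`

Reading across the arrow, two bonds form, H2-O7 and O5-H7, and two break, H2-N2 and O7-H7. C1-O5 drops to a single bond. The water on the right holds H2 where the water on the left held H7.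

As drawn, from left to right, this step is a tautomerisation by a 1,3-proton shift over one relay molecule.

What is open? How high does the saddle point of this step stand above the two separated molecules? And which number belongs to that question, once the kind of energy and the standard state are named?

For the numbers below, the level is ωB97M-V/def2-TZVP//B3LYP-D3(BJ)/ma-def2-SVP (with p functions on hydrogen) in a conductor-like polarizable continuum model of water and the energies are given in electronic energy, unless something else is named; a barrier is counted from the separated molecules; the geometries were optimised in that medium too. Bare electronic energy is the starting point, and the calculation finds a barrier of 10.7 kcal/mol above the separated molecules, in electronic energy at ωB97M-V/def2-TZVP//B3LYP-D3(BJ)/ma-def2-SVP (with p functions on hydrogen) in a conductor-like polarizable continuum model of water.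

Zero-point energy is the next term to bring in, and with it the path shows a barrier of 9.3 kcal/mol above the separated molecules, in electronic energy with zero-point energy at ωB97M-V/def2-TZVP//B3LYP-D3(BJ)/ma-def2-SVP (with p functions on hydrogen) in a conductor-like polarizable continuum model of water. Enthalpy is the next kind, and here the step has a barrier of 8.0 kcal/mol above the separated molecules, in enthalpy at ωB97M-V/def2-TZVP//B3LYP-D3(BJ)/ma-def2-SVP (with p functions on hydrogen) in a conductor-like polarizable continuum model of water. Then comes free energy, where the climb comes out as a barrier of 19.1 kcal/mol above the separated molecules, in free energy (harmonic, 1 atm) at ωB97M-V/def2-TZVP//B3LYP-D3(BJ)/ma-def2-SVP (with p functions on hydrogen) in a conductor-like polarizable continuum model of water. The low modes are the next thing to vary, and the same saddle point then has a barrier of 19.2 kcal/mol above the separated molecules, in free energy (low modes after Grimme, 1 atm) at ωB97M-V/def2-TZVP//B3LYP-D3(BJ)/ma-def2-SVP (with p functions on hydrogen) in a conductor-like polarizable continuum model of water.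

A standard state is the reference concentration, or pressure of the gas, to which the free energy of each dissolved species is referred. Passing to the other standard state with the harmonic treatment, the step has a barrier of 17.2 kcal/mol above the separated molecules, in free energy (harmonic, 1 M) at ωB97M-V/def2-TZVP//B3LYP-D3(BJ)/ma-def2-SVP (with p functions on hydrogen) in a conductor-like polarizable continuum model of water. The Grimme treatment at that standard state closes the series with a barrier of 17.3 kcal/mol above the separated molecules, in free energy (low modes after Grimme, 1 M) at ωB97M-V/def2-TZVP//B3LYP-D3(BJ)/ma-def2-SVP (with p functions on hydrogen) in a conductor-like polarizable continuum model of water.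

Where does the step lead? The step has a reaction energy of 4.5 kcal/mol between the minima at the two ends of the path, in electronic energy at ωB97M-V/def2-TZVP//B3LYP-D3(BJ)/ma-def2-SVP (with p functions on hydrogen) in a conductor-like polarizable continuum model of water. The calculation also finds a reaction energy of 5.9 kcal/mol between the minima at the two ends of the path, in electronic energy at B3LYP-D3(BJ)/ma-def2-SVP (with p functions on hydrogen) in a conductor-like polarizable continuum model of water.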